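How high is the barrier of the step `CC(=O)N(C)[c:1]1ccc[c:5]([O:3][CH2:6][CH:9]=[CH2:8])[cH:2]1>>CC(=O)N(C)[C:1]1=CC=C[C:5](=[O:3])[C@H:2]1[CH2:8][CH:9]=[CH2:6]` at each of four levels of theory, and what does each level do to it?

The bond C2-C8 has to form and the bond O3-C6 has to break. C2 is the ring carbon with a hydrogen that stands between C1 and C5; C1 bears the amide nitrogen and C5 bears O3. From O3 the allyl chain runs through C6 and C9 to its end carbon C8. In the drawn product, C5-O3 rises to a double bond and C6-C9 rises to a double bond, while C9-C8 drops to a single bond. C2-C5 and C1-C2 each drop to a single bond. The six-membered carbon ring stays closed, and C2 keeps its hydrogen and carries the chain. The step drawn here, read from left to right, is a Claisen-type [3,3]-sigmatropic rearrangement of an allyl vinyl or allyl aryl ether, sulfide or amine.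

The saddle point and the minima on both sides were optimised at B3LYP-D3(BJ)/def2-SVP in the gas phase, and every other level here is a single point on those geometries. At that saddle point, six of the seven labelled atoms form a ring, lying roughly as in the boat form of cyclohexane, and a bond that changes, C1-C2, lies outside it. What does each other level do to the barrier? How high is the barrier at each level? And what is the reaction energy at each?

Now the energies. Unless something else is named, an energy here is an electronic energy at B3LYP-D3(BJ)/def2-SVP in the gas phase and a barrier is counted from the reactant at its lowest located minimum. For the level that keeps the same basis set, with B3LYP-D3(BJ)/def2-SVP as the reference, B3LYP/def2-SVP//B3LYP-D3(BJ)/def2-SVP gives a barrier, counted from the reactant at its lowest located minimum, that is 3.8 kcal/mol higher, in electronic energy in the gas phase. The next level brings a different functional and a different basis set, and with B3LYP-D3(BJ)/def2-SVP as the reference, ωB97X-D/6-311+G(d,p)//B3LYP-D3(BJ)/def2-SVP gives a barrier, counted from the reactant at its lowest located minimum, that is 5.4 kcal/mol higher, in electronic energy in the gas phase. Keeping that functional and taking another basis set, with B3LYP-D3(BJ)/def2-SVP as the reference, ωB97X-D/def2-TZVP//B3LYP-D3(BJ)/def2-SVP gives a barrier, counted from the reactant at its lowest located minimum, that is 7.1 kcal/mol higher, in electronic energy in the gas phase.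

Level by level, the barrier in electronic energy above the reactant at its lowest located minimum in the gas phase, always with the saddle point and the minima on both sides as optimised at B3LYP-D3(BJ)/def2-SVP, comes to 38.1 kcal/mol at B3LYP-D3(BJ)/def2-SVP, 41.9 kcal/mol at B3LYP/def2-SVP, 43.5 kcal/mol at ωB97X-D/6-311+G(d,p) and 45.2 kcal/mol at ωB97X-D/def2-TZVP.

Now the two ends of the path. The minima at the level of the geometries show a reaction energy of 9.0 kcal/mol at B3LYP-D3(BJ)/def2-SVP in the gas phase, in electronic energy, between the reactant and the product, each at its lowest located minimum. Single points on them give a reaction energy of 12.6 kcal/mol at B3LYP/def2-SVP//B3LYP-D3(BJ)/def2-SVP in the gas phase, in electronic energy, between the reactant and the product, each at its lowest located minimum. The next level gives a reaction energy of 7.2 kcal/mol at ωB97X-D/6-311+G(d,p)//B3LYP-D3(BJ)/def2-SVP in the gas phase, in electronic energy, between the reactant and the product, each at its lowest located minimum. The remaining level gives a reaction energy of 8.8 kcal/mol at ωB97X-D/def2-TZVP//B3LYP-D3(BJ)/def2-SVP in the gas phase, in electronic energy, between the reactant and the product, each at its lowest located minimum.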